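Student: How high is the barrier of this step, and how long are the two changing bonds at its transition state? `c1cc(OC)c(cc1/C=C/[c:4]1cc(c([c:7]([O:9][CH2:1][CH:5]=[CH2:10])[cH:6]1)/C=C/c1ccc(N)cc1)OC)OC>>[CH2:1]=[CH:5][CH2:10][C@@H:6]1[C:7](=[O:9])C(/C=C/c2ccc(cc2)N)=C(C=[C:4]1/C=C/c1ccc(OC)c(c1)OC)OC`

Tutor: The forecaster reasoned that the benzene ring would be given up in this step with nothing to repay it.

The step is a Claisen rearrangement of an allyl aryl ether.

Let us read the drawings together. In the reactant, O9 sits on the ring carbon C7 and carries the allyl chain of C1, C5 and C10. C6 is the ring carbon beside C7 that bears a hydrogen, and C4 is its other ring neighbour. In the product, C10-C6 forms and C1-O9 breaks. O9-C7 becomes a double bond, C5-C1 rises to a double bond, and C10-C5 becomes a single bond.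

Now the reasoning toward a barrier. The forecaster reasoned that the loss of the benzene ring would set the height of the barrier. The forecaster judged that the substituents would change this only slightly. The methoxy group was thought to help the new bond form a little. It reasoned that the two styryl groups would stay conjugated with the new diene and carbonyl group, and that this would soften the loss a little. The amino group should also steady a slightly polarised transition state. The forecaster concluded that the barrier in the gas phase would sit slightly beneath that of the plain allyl aryl ether.

Next, the two partial bonds. The forecaster pictured a loose transition state with both bonds long. It reasoned that breaking would be the more advanced change, because the oxygen would be a good leaving end. It reasoned that making would be the less advanced change, because the aromatic carbon should resist attack. It also reasoned that a carbon-oxygen bond would be inherently shorter than a carbon-carbon bond, so C1-O9 should be slightly shorter than C10-C6.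

Now we can turn to the calculation, and your first question. Numbers mean gas-phase electronic energy, counted from the minimum on the reactant side. Energies and coordinates were produced by a neural network potential named OrbMol v2. For this step, the computation yields a barrier of 33.2 kcal/mol. The blind forecast of 35.0 kcal/mol for the barrier came out 1.8 kcal/mol too high. Between the two sides of the step stands a reaction energy of 1.6 kcal/mol, from one end of the path to the other. A single initial conformer lies behind the barrier.

Your second question concerns the saddle point, so let us look at its bonds. Bond orders are of Wiberg's kind, by GFN2-xTB. The two bonds that form and break stand at a C10-C6 bond order of 0.36 at the saddle point and a C1-O9 bond order of 0.36. Around C7 and C6, the saddle point has a C7-C6 bond order of 1.20, a C6-C4 bond order of 1.22 and an O9-C7 bond order of 1.40. The allyl chain shows a C5-C1 bond order of 1.45 and a C10-C5 bond order of 1.47.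

That leaves the distances. Take the breaking bond: the optimised structures have C1-O9 at 1.43 Å at the reactant end of the path and a C1-O9 distance of 2.01 Å at the saddle. The guess of 2.18 Å for C1-O9 came out 0.17 Å too long. For the forming bond, the computation yields a C10-C6 separation of 1.56 Å at the path's end and a C10-C6 distance of 2.15 Å at the transition state. The guess of 2.33 Å for C10-C6 proved 0.18 Å too long. The potential imitates ωB97M-V in def2-TZVPD. A correction fitted to DFT on related steps lowered the energy of the saddle point by three tenths of a kcal/mol.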